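Start with the bookkeeping, and keep the labelled reaction in front of you: `O[C@@H:8]([C:6]#[CH:3])[CH2:9][OH:2]>>O[CH:8]=[C:6]=[CH2:3].[O:2]=[CH2:9]`. In this single step C3-H2 forms, O2-H2 breaks and C9-C8 breaks. Around them, O2-C9 rises to a double bond, C8-C6 rises to a double bond, and the triple bond C6-C3 drops to a double bond. What comes out? The diol `C#C[C@H](O)CO` splits into `C=C=CO` and `C=O`.

Now trace the atoms that take part: H2, O2, C9, C8, C6, C3, and back to H2. How many is that? Six, and at the saddle point these reacting atoms form a ring of six atoms.

Before you hear any energy, you need the convention: the level is B3LYP-D3(BJ)/def2-SVP in the gas phase and the energies are given in electronic energy, unless something else is named; a barrier is counted from the minimum at the reactant end of the path. The saddle point and the minima on both sides of it were optimised at that level. Every other level you meet today is a single point on those same structures.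

That leaves you with two open questions. What happens to the barrier when the dispersion correction is left out of the energy and everything else in the level's name stays? And what happens when you go to a level with another functional and another basis set?

Take the shifts in that order. For the first change, going from B3LYP-D3(BJ)/def2-SVP to B3LYP/def2-SVP//B3LYP-D3(BJ)/def2-SVP, in electronic energy in the gas phase, moves the barrier, counted from the minimum at the reactant end of the path, by 0.7 kcal/mol, which counts as about the same. For the second change, going from B3LYP-D3(BJ)/def2-SVP to ωB97M-V/def2-TZVP//B3LYP-D3(BJ)/def2-SVP, in electronic energy in the gas phase, raises the barrier, counted from the minimum at the reactant end of the path, by 8.5 kcal/mol.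

How high, then, is the barrier itself at each of the three levels? The calculation gives the answer for this one saddle point: keeping the structures of the saddle point and of the minima on both sides as B3LYP-D3(BJ)/def2-SVP gave them, the barrier in electronic energy above the minimum at the reactant end of the path in the gas phase is 38.4 kcal/mol at B3LYP-D3(BJ)/def2-SVP, 39.1 kcal/mol at B3LYP/def2-SVP and 47.0 kcal/mol at ωB97M-V/def2-TZVP.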